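Two bonds have to be made in `FC(F)(F)O/[C:3](=[CH:8]\CCCC[CH:2]=[CH2:9])[CH:5]=[CH2:4]>>FC(F)(F)O[C:3]1=[CH:5][CH2:4][CH2:9][C@@H:2]2CCCC[C@@H:8]21`: C8-C2 forms across the chain of four methylene groups, and C4-C9 forms between the two terminal carbons. Around them the drawn bonding is rearranged: C8-C3 drops to a single bond, C5-C4 drops to a single bond, C2-C9 drops to a single bond, and C3-C5 rises to a double bond. The trifluoromethoxy group stays on C3, which in the product bears the one remaining double bond, to C5. The drawn product, `FC(F)(F)OC1=CCC[C@@H]2CCCC[C@H]12`, has two six-membered rings that share one carbon-carbon bond. The step drawn here, read from left to right, is an intramolecular Diels-Alder reaction.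

The saddle point and the minima on both sides were optimised at B3LYP-D3(BJ)/def2-SVP, and every other level in this discussion is a single point on those structures. At the saddle point the ring fusion is cis. How high is the barrier to this saddle point? How far does that number differ from one level to the next, and what does each level give for the step as a whole? Unless something else is named, barriers are counted from the reactant at its lowest located minimum and given in electronic energy, in the gas phase, at B3LYP-D3(BJ)/def2-SVP.

The optimised structures themselves carry a barrier that comes to 19.1 kcal/mol in electronic energy above the reactant at its lowest located minimum at B3LYP-D3(BJ)/def2-SVP in the gas phase. The first single point changes the basis set alone and yields a barrier that comes to 22.3 kcal/mol in electronic energy above the reactant at its lowest located minimum at B3LYP-D3(BJ)/def2-TZVP//B3LYP-D3(BJ)/def2-SVP in the gas phase. The second returns to the original basis set with another functional and yields a barrier that comes to 22.5 kcal/mol in electronic energy above the reactant at its lowest located minimum at ωB97X-D/def2-SVP//B3LYP-D3(BJ)/def2-SVP in the gas phase. The third keeps that functional with another basis set and brings a barrier that comes to 24.4 kcal/mol in electronic energy above the reactant at its lowest located minimum at ωB97X-D/6-311+G(d,p)//B3LYP-D3(BJ)/def2-SVP in the gas phase. The last single point brings a barrier that comes to 24.6 kcal/mol in electronic energy above the reactant at its lowest located minimum at M06-2X/def2-TZVP//B3LYP-D3(BJ)/def2-SVP in the gas phase.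

Now the step as a whole, from `C=CCCCC/C=C(/C=C)OC(F)(F)F` to the bicyclic product, taken through the levels in the same order. The optimised structures carry a -42.8 kcal/mol reaction energy in electronic energy between the reactant and the product, each at its lowest located minimum at B3LYP-D3(BJ)/def2-SVP in the gas phase. The first single point yields a -35.7 kcal/mol reaction energy in electronic energy between the reactant and the product, each at its lowest located minimum at B3LYP-D3(BJ)/def2-TZVP//B3LYP-D3(BJ)/def2-SVP in the gas phase. The second yields a -51.2 kcal/mol reaction energy in electronic energy between the reactant and the product, each at its lowest located minimum at ωB97X-D/def2-SVP//B3LYP-D3(BJ)/def2-SVP in the gas phase. The third brings a -46.0 kcal/mol reaction energy in electronic energy between the reactant and the product, each at its lowest located minimum at ωB97X-D/6-311+G(d,p)//B3LYP-D3(BJ)/def2-SVP in the gas phase. The last brings a -42.1 kcal/mol reaction energy in electronic energy between the reactant and the product, each at its lowest located minimum at M06-2X/def2-TZVP//B3LYP-D3(BJ)/def2-SVP in the gas phase.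

What remains is to set the barrier from each single point beside the barrier from the level of the optimisation, again in the same order. For the first single point, set against B3LYP-D3(BJ)/def2-SVP, B3LYP-D3(BJ)/def2-TZVP//B3LYP-D3(BJ)/def2-SVP raises the barrier, counted from the reactant at its lowest located minimum, by 3.2 kcal/mol; both barriers are in electronic energy in the gas phase. For the second, set against B3LYP-D3(BJ)/def2-SVP, ωB97X-D/def2-SVP//B3LYP-D3(BJ)/def2-SVP raises the barrier, counted from the reactant at its lowest located minimum, by 3.4 kcal/mol; both barriers are in electronic energy in the gas phase. For the third, set against B3LYP-D3(BJ)/def2-SVP, ωB97X-D/6-311+G(d,p)//B3LYP-D3(BJ)/def2-SVP raises the barrier, counted from the reactant at its lowest located minimum, by 5.3 kcal/mol; both barriers are in electronic energy in the gas phase. For the last, set against B3LYP-D3(BJ)/def2-SVP, M06-2X/def2-TZVP//B3LYP-D3(BJ)/def2-SVP raises the barrier, counted from the reactant at its lowest located minimum, by 5.5 kcal/mol; both barriers are in electronic energy in the gas phase.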